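Which bonds change in `C[C:8]1(C)[C:2](=O)[CH:7]=[C:9]1Cl>>C[C:8](C)=[C:9](Cl)[CH:7]=[C:2]=O`, and how high is the barrier of this step?

As drawn, from left to right, this step is an electrocyclic ring opening of a cyclobutenone to a vinylketene.

C2-C8 breaks, and no new bond forms between atoms that are unbonded in the reactant. Three bonds are present on both sides and change their order: C2-C7 rises to a double bond, C9-C8 rises to a double bond, and C7-C9 drops to a single bond.

The reactant is a four-membered ring of C8, C2, C7 and C9. C2 is the carbonyl carbon: it carries the oxygen by a double bond and has C7 and C8 as its ring neighbours. C8 carries two methyl groups and has C2 and C9 as its ring neighbours, so it is bonded to four carbons and bears no hydrogen. C7 carries one hydrogen, C9 carries the chlorine atom, and these two atoms are joined by the double bond of the ring. The bond that breaks thus joins the carbonyl carbon to the carbon with the two methyl groups, and it shares no atom with the ring's double bond. Each end of it has one of the atoms of that double bond as its neighbour: C2 has C7, and C8 has C9.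

Reactant and product are isomers, one molecule on each side of the arrow. The product is an open chain with two new double bonds. One makes C2 a ketene carbon, double-bonded to C7 and to the oxygen. The other joins C8, which bears its two methyl groups, to C9, which bears the chlorine atom.

Counted from the minimum at the reactant end of the path; in this class one molecule passes through the saddle point; all at B3LYP-D3(BJ)/def2-SVP, geometries and harmonic frequencies too, as an ideal gas at 298.15 K and 1 atm. Added here are the changes in zero-point energy and thermal enthalpy and the entropy term, which is minus the temperature times the change in entropy. In electronic energy 25.5 kcal/mol, in free energy 23.7 kcal/mol: this reaction's correction comes to -1.8 kcal/mol. The entropy term alone comes to -0.2 kcal/mol: a single molecule keeps its translation and nearly all its rotation on the way to the saddle point. In the 96 reactions counted for this class the median correction is -1.4 kcal/mol, four in five from -2.0 kcal/mol to -1.0 kcal/mol; here it lies inside that range. For a further reaction of the class: its electronic barrier less 1.4 kcal/mol, margin 0.6 kcal/mol: enough in at least four of five counted reactions. 25.5 kcal/mol less 1.4 kcal/mol leaves 24.1 kcal/mol; computed: 23.7 kcal/mol; the gap, 0.4 kcal/mol, lies inside the margin.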